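`N[C:2](O)=[CH2:7].C[CH:1](C)[CH3:6]`

On one side stands an alkene whose carbon C2 carries an amino group and a hydroxyl group, with C7 as its methylene end; on the other stands isobutane, whose central carbon C1 carries two methyl groups, a third methyl carbon C6 and the hydrogen H1: `N[C:2](O)=[CH2:7].C[CH:1](C)[CH3:6]>>C[C:1](C)=[CH2:6].N[CH:2](O)[CH3:7]`. In this step two carbon-hydrogen bonds form, two carbon-hydrogen bonds break, a carbon-carbon single bond becomes a double bond and a carbon-carbon double bond becomes a single bond; the steps of its class, steps that start from two molecules, taken from a public data set and computed anew, all share this pattern of bonds between the same elements. The class takes in which changing bonds share an atom and leaves out all else in a structure; in size the members go up to 10 non-hydrogen atoms.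

The alkene `[CH2:7]=[C:2](N)O` takes up two hydrogens, and the alkane `C[CH:1](C)[CH3:6]` gives them up. H1 sits on C1: H1-C1 breaks and C2-H1 forms. H6 sits on C6, which bears two further hydrogens: H6-C6 breaks and C7-H6 forms. C1-C6 rises to a double bond, and C2-C7 drops to a single bond. At the saddle point the reacting atoms C1, H1, C2, C7, H6 and C6 form a ring of six atoms. New in the products are isobutene `[CH2:6]=[C:1](C)C`, with C6 as a methylene end, and `[CH3:7][CH:2](N)O`, where C2 now bears the former H1 and C7 is a methyl carbon holding the former H6.

In this class two molecules meet at the saddle point; its barriers here are measured from the separated molecules, at B3LYP-D3(BJ)/def2-SVP, gas phase, on that level's own geometries and harmonic frequencies. A barrier with zero-point energy is the electronic barrier plus the change in the energy that vibrations retain at absolute zero. This step has an electronic barrier of 52.3 kcal/mol; with zero-point energy it stands at 48.5 kcal/mol: a correction of -3.8 kcal/mol. Among 74 steps of this class the correction runs from -4.0 kcal/mol to -2.7 kcal/mol in four cases of five, with -3.3 kcal/mol as its median; the step told here lies inside that range. Taking 3.3 kcal/mol off the electronic barrier of each of these steps gave the one with zero-point energy to within 0.7 kcal/mol in at least four cases in five: the margin to keep. Checked on this step itself: 49.0 kcal/mol from the rule, 48.5 kcal/mol from the calculation, a distance of 0.5 kcal/mol, inside the margin. B3LYP-D3(BJ)/def2-SVP puts this step's electronic barrier too low: on the same geometries ωB97M-V/def2-TZVP gives 61.2 kcal/mol.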